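Picture yourself handed two drawings and nothing else. The forecaster thought at once of a cycloaddition in which a three-atom unit would add across a carbon-carbon double bond. Let us name the players before we follow that thought: partner A is `[CH2:6]=[O+:7][O-:9]`, which bears C6, O7 and O9, and partner B is `O=C1CCC[CH:8]=[C:3]1F`, which bears C3 and C8. The whole step, with labels on the reacting atoms, is `[CH2:6]=[O+:7][O-:9].O=C1CCC[CH:8]=[C:3]1F>>O=C1CCC[C@@H:8]2[CH2:6][O:7][O:9][C@:3]12F`.

What can you read off the drawings yourself? In partner A the carbon C6 is joined to O7, and O7 is joined to O9, which carries the formal negative charge. In partner B the atoms C8 and C3 share the double bond of a six-membered ring; C3 bears the fluorine and stands next to the ketone carbon. C6-C8 forms and O9-C3 forms, so a five-membered ring with a peroxide link closes onto the six-membered one. The approach treated here is the exo one.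

Now the reasoning from the structures alone. The forecaster reasoned that C8 would be depleted of electrons through its conjugation with the ketone. It reasoned further that the carbon end of partner A should engage C8 readily, so the carbon-carbon contact was expected to be the tighter of the two. Charge gathering on C3 could, in the forecaster's view, spread onto the ketone oxygen. The fluorine on C3 was thought to hamper the oxygen-carbon contact somewhat, so that distance should be the longer one at the saddle point.

How high would the barrier be? The forecaster argued that additions of this kind should cost little in electronic terms, and that the free-energy price would come chiefly from bringing two free molecules into one. It thought that the ring ketone would be a somewhat reluctant partner, and that the fluorine and the substitution at C3 would add some cost. And where on the path would the saddle point lie? The forecaster reasoned that trading two pi bonds for two sigma bonds should release a great deal of free energy, so both new bonds should still be long at the top.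

So much for what the drawings suggest; now to the optimised saddle point. Begin with the carbon-carbon contact, where the geometry has a C6-C8 distance of 2.37 Å at the transition state. On that length, the forecast of 2.15 Å for C6-C8 is 0.22 Å shorter than the calculated value. For scale, the same pair of atoms ends with a C6-C8 distance of 1.55 Å at the product end of the path.

What of the oxygen end? Here the structure shows an O9-C3 distance of 2.44 Å at the transition state. The forecast of 2.40 Å for O9-C3 is 0.04 Å shorter than the calculated value and counts as a hit. The closed ring then has an O9-C3 distance of 1.39 Å at the product end of the path.

Distances are one measure; how far have the bonds themselves come? A word on terms: by bond order is meant the Wiberg bond order in the IAO basis, by charge the IAO charge, at B3LYP-D3(BJ)/def2-SVP. By that measure C6-C8 has made 22% of its change in bond order at the transition state, and O9-C3 has made 13% of its change in bond order. For the pair, the two forming bonds have made 17% of their change in bond order on average. Concerning the position of the saddle point on the path: the blind forecast that the transition state would be early holds: the transition state is early.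

You may also ask how the change unfolds from one end to the other. The answer is that along the path the bonds change in one stage, and the saddle point carries a single imaginary frequency of 227i cm-1.

Only the energies are left. The convention comes before any of them: energies are given in free energy (harmonic, 1 atm) at M06-2X/def2-TZVP//B3LYP-D3(BJ)/def2-SVP in the gas phase, unless something else is named, and a barrier is counted from the separated molecules. For the step as a whole the calculation gives a -55.1 kcal/mol reaction energy in free energy (harmonic, 1 atm) between the separate, relaxed molecules of the two sides at M06-2X/def2-TZVP//B3LYP-D3(BJ)/def2-SVP in the gas phase. And the climb that you have been waiting for? The saddle point stands at a barrier in free energy (harmonic, 1 atm) above the separated molecules at M06-2X/def2-TZVP//B3LYP-D3(BJ)/def2-SVP in the gas phase that comes to 12.1 kcal/mol. As to this height, the blind forecast of 13.0 kcal/mol for the barrier in free energy (harmonic, 1 atm) above the separated molecules at M06-2X/def2-TZVP//B3LYP-D3(BJ)/def2-SVP in the gas phase lies 0.9 kcal/mol over the calculated value and counts as a hit.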